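Student: When people quote "the barrier" of one step, which number do they mean?

Tutor: Let us take one step and start from the groups on its reacting atoms: `CC[c:7]1o[cH:9][cH:5][cH:2]1.COC(=O)C[CH:4]=[O:8]>>CC[C@@:7]12O[C@@H:9]([CH:5]=[CH:2]1)[C@@H:4](CC(=O)OC)[O:8]2`. C7 carries the ethyl group and stands next to the ring oxygen. C9 stands on the other side of that oxygen and carries a hydrogen. C4 is the aldehyde carbon with O8 double-bonded to it, and a methylene links C4 to the methyl ester group. Reading across the arrow, C9-C4 forms and C7-O8 forms. C5-C2 gains double-bond character, and C4-O8 drops to a single bond. As drawn, from left to right, this step is a hetero-Diels-Alder reaction of a diene with a heterodienophile. The saddle point of this step is endo, with the reacting atoms in a ring of six atoms.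

Now the questions. How high does this saddle point stand? Does that height stay the same from one kind of energy to the next? And from which starting point is it counted?

The setting, unless another is named: electronic energy, ωB97M-V/def2-TZVP//B3LYP-D3(BJ)/def2-SVP, the gas phase, with a barrier measured from the separated molecules. For the bare electronic energy, the calculation finds a 19.3 kcal/mol barrier at ωB97M-V/def2-TZVP//B3LYP-D3(BJ)/def2-SVP in the gas phase, in electronic energy, above the separated molecules. Zero-point energy comes next, with a 21.3 kcal/mol barrier at ωB97M-V/def2-TZVP//B3LYP-D3(BJ)/def2-SVP in the gas phase, in electronic energy with zero-point energy, above the separated molecules. Enthalpy brings a 20.4 kcal/mol barrier at ωB97M-V/def2-TZVP//B3LYP-D3(BJ)/def2-SVP in the gas phase, in enthalpy, above the separated molecules.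

The free energy of activation is the Gibbs energy of the saddle point minus the Gibbs energy of the starting point. Here the step has a 34.6 kcal/mol barrier at ωB97M-V/def2-TZVP//B3LYP-D3(BJ)/def2-SVP in the gas phase, in free energy (harmonic, 1 atm), above the separated molecules. The treatment of the low modes brings a 35.5 kcal/mol barrier at ωB97M-V/def2-TZVP//B3LYP-D3(BJ)/def2-SVP in the gas phase, in free energy (low modes after Grimme, 1 atm), above the separated molecules. The standard state comes next, and there we meet a 32.7 kcal/mol barrier at ωB97M-V/def2-TZVP//B3LYP-D3(BJ)/def2-SVP in the gas phase, in free energy (harmonic, 1 M), above the separated molecules. Beside it stands a 33.6 kcal/mol barrier at ωB97M-V/def2-TZVP//B3LYP-D3(BJ)/def2-SVP in the gas phase, in free energy (low modes after Grimme, 1 M), above the separated molecules.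

So far every count has begun at the separated molecules. The two partners also form a complex, and that minimum at the reactant end of the path is a starting point of its own. From there, the calculation arrives at a 25.7 kcal/mol barrier at ωB97M-V/def2-TZVP//B3LYP-D3(BJ)/def2-SVP in the gas phase, in electronic energy, above the complex of the two partners. The free energy counterpart is a 28.1 kcal/mol barrier at ωB97M-V/def2-TZVP//B3LYP-D3(BJ)/def2-SVP in the gas phase, in free energy (low modes after Grimme, 1 atm), above the complex of the two partners.

The distance between the two zeros can also be stated by itself, with the geometry level as its setting. Counted from the complex of the two partners the barrier in electronic energy at B3LYP-D3(BJ)/def2-SVP in the gas phase is 8.7 kcal/mol higher than counted from the separated molecules. One caution: in a basis of this size each partner borrows the other's basis functions once the two are close, which lowers the complex and the transition state by a few kcal/mol against the separated molecules (basis-set superposition).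

Where does the step lead? It ends at `CC[C@]12C=C[C@H](O1)[C@@H](CC(=O)OC)O2`. The path shows a 10.7 kcal/mol reaction energy at B3LYP-D3(BJ)/def2-SVP in the gas phase, in electronic energy, between the minima at the two ends of the path. The step has a 4.4 kcal/mol reaction energy at ωB97M-V/def2-TZVP//B3LYP-D3(BJ)/def2-SVP in the gas phase, in electronic energy, between the minima at the two ends of the path.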